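Here is the step on the board: `O=c1o[c:9](C(F)(F)F)[cH:2][cH:4][cH:1]1.[CH:7]#[CH:6]>>O=C1O[C@@:9]2(C(F)(F)F)[CH:2]=[CH:4][C@@H:1]1[CH:7]=[CH:6]2`. Start with what sits on the reacting atoms. C9 carries the trifluoromethyl group and is bonded to the ring oxygen. C1 carries one hydrogen and is bonded to the carbonyl carbon. The two atoms stand opposite each other in the ring, with C2 and C4 between them on one side, and the ring oxygen and the carbonyl carbon on the other. C6 and C7 each carry one hydrogen and nothing else. Partner A is `O=c1[cH:1][cH:4][cH:2][c:9](C(F)(F)F)o1`, which bears C1, C2, C4 and C9, and partner B is `[CH:7]#[CH:6]`, which bears C6 and C7. The step drawn here, read from left to right, is a Diels-Alder reaction of a 2-pyrone with an alkyne.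

What has to change? You draw two new bonds, C1-C7 and C9-C6, and a bridged bicycle closes. In the product, C4-C2 is a double bond, C1-C4 and C2-C9 are single bonds, and C7-C6 has gone from triple to double. Now you can see that the two ends of the ring differ: does that difference show in the new bonds? And which partner gives electrons?

Before we go on, the charges are IAO charges and the bond orders are of Wiberg's kind, in the IAO basis, at B3LYP-D3(BJ)/def2-SVP. Take the saddle point. The optimised structure has lengths of 2.27 Å for C1-C7 and 2.20 Å for C9-C6 at the transition state. Next come C1-C7 measuring 1.53 Å at the product end of the path and C9-C6 measuring 1.52 Å. How far has each bond come? The bond order of C1-C7 at the transition state, 0.32, and that of C9-C6, 0.34, are about the same. At the transition state, C9-C6 and C1-C7 are about equally far along. And where on the path are we? The saddle point is early, and along the path the bonds change in one stage. You can also look at the drawn bonds of the ring and the triple bond at this point: the calculation finds a C4-C2 bond order of 1.44 at the transition state, a C2-C9 bond order of 1.36 and a C7-C6 bond order of 2.53.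

Now the electrons. Which orbital pair is closer? The gap from the HOMO of partner B to the LUMO of partner A at B3LYP-D3(BJ)/def2-SVP, 5.5 eV, is smaller than the gap from the HOMO of partner A to the LUMO of partner B at B3LYP-D3(BJ)/def2-SVP, 8.2 eV. At the saddle point you find a net charge of -0.02 e on partner A at the transition state and a net charge of 0.02 e on partner B at the transition state.

How high is the climb? What follows is electronic energy at ωB97X-D/def2-TZVP on geometries from B3LYP-D3(BJ)/def2-SVP in the gas phase, with each barrier counted from the complex of the two partners, wherever nothing else is named. The step has a 27.1 kcal/mol barrier above the complex of the two partners, in electronic energy at ωB97X-D/def2-TZVP//B3LYP-D3(BJ)/def2-SVP in the gas phase. And where does it end? The computed path closes with a -37.0 kcal/mol reaction energy between the minima at the two ends of the path, in electronic energy at ωB97X-D/def2-TZVP//B3LYP-D3(BJ)/def2-SVP in the gas phase.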